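Notes to self. Start with the groups on the reacting atoms. On the left, in `C[B:2](C)[CH2:6]/[CH:7]=[CH:3]/Oc1ccccc1`, B2 carries two methyl groups and is bonded to the methylene carbon C6; C6 is bonded to C7, C7 is double-bonded to C3, and C3 bears the phenoxy group and one hydrogen. On the right, in `C[B:2](C)[C@H:3](Oc1ccccc1)[CH:7]=[CH2:6]`, B2 with its two methyl groups sits on C3, which still bears the phenoxy group, and C6 and C7 make up a terminal vinyl group. The B2-C3 bond forms and the B2-C6 bond breaks. C6-C7 rises to a double bond and C7-C3 drops to a single bond.

The step drawn here, read from left to right, is a 1,3-borotropic shift of an allylboron compound.

From these structures one would expect the empty p orbital on boron to carry the shift through a single cyclic transition state. The forecaster reasoned that B2-C6 and B2-C3 would both be partial at that saddle point. It expected the two bonds to change together in one continuous stage, with no intermediate and no plateau. The forecaster argued that the phenoxy group would lose its enol ether conjugation with the double bond. In the forecaster's view boron next to oxygen should also be an unfavorable placement. The forecaster concluded that the step should be uphill. The forecaster inferred that the saddle point should lie late and should resemble the product. The forecaster judged that the same two effects would raise the barrier.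

Now the path. For what comes now, energies are given in electronic energy at B3LYP-D3(BJ)/def2-SVP in the gas phase, unless something else is named, and a barrier is counted from the minimum at the reactant end of the path. Also, the bond orders are of Wiberg's kind, in the IAO basis and the charges are IAO charges.

Where does the transition state lie? The transition state comes at 62% of the stretch of the path in which the bonds change. The atoms to watch there are B2, C3 and C6. 62% into the stretch of the path in which the bonds change, the electronic energy at B3LYP-D3(BJ)/def2-SVP in the gas phase stands at 16.8 kcal/mol above the minimum at the reactant end of the path; B2-C3 is 1.77 Å long (bond order 0.63), B2-C6 is 1.90 Å long (0.53).

How high is the climb? The climb comes out as a barrier in electronic energy above the minimum at the reactant end of the path at ωB97M-V/def2-TZVP//B3LYP-D3(BJ)/def2-SVP in the gas phase that comes to 14.3 kcal/mol. Beside it stands a barrier in electronic energy above the minimum at the reactant end of the path at B3LYP-D3(BJ)/def2-SVP in the gas phase that comes to 16.8 kcal/mol. The blind forecast of 19.0 kcal/mol for the barrier in electronic energy above the minimum at the reactant end of the path at B3LYP-D3(BJ)/def2-SVP in the gas phase came out 2.2 kcal/mol too high.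

The blind forecast that the transition state would be late does not hold: the two forming and breaking bonds have made 57% of their change in bond order at the transition state, on average: by that measure (under 40% early, over 60% late) it is central; where it lies on the way, in per cent of the stretch, is another measure. At the transition state, B2-C3 is further along than B2-C6.

How do B2-C3 and B2-C6 run against each other? B2-C3 is half changed at 55% of the stretch of the path in which the bonds change, and B2-C6 is half changed at 64% of that stretch. The blind forecast that the two bonds would change together along the path has the numbers leaning against it: they put B2-C3 ahead of B2-C6, though not by enough on every measure for a firm call.

Then the shape of the path: the forecast that the path would run in one stage holds: along the path the bonds change in one stage.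

Next look at B2-C3 and B2-C6 once more. 98% into the stretch of the path in which the bonds change, the electronic energy at B3LYP-D3(BJ)/def2-SVP in the gas phase stands at 7.6 kcal/mol above the minimum at the reactant end of the path; B2-C3 is 1.60 Å long (bond order 0.91), B2-C6 is 2.61 Å long (0.13). At 98% of that stretch the path is not yet at its end: the energy there lies 4.3 kcal/mol above the minimum at the product end of the path. The calculation gives a 3.3 kcal/mol reaction energy in electronic energy between the minima at the two ends of the path at B3LYP-D3(BJ)/def2-SVP in the gas phase.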